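`CC(C)C/[C:4]([CH3:1])=[CH:5]/[CH:2]=[O:9]`

We read the board from the left. C4 carries the methyl carbon C1 and an isobutyl group, and a double bond joins C4 to C5. C5 is bonded to C2, the aldehyde carbon, and C2 holds O9 by a double bond. The step as drawn is `CC(C)C/[C:4]([CH3:1])=[CH:5]/[CH:2]=[O:9]>>CC(C)C[C:4](=[CH2:1])/[CH:5]=[CH:2]\[OH:9]`. H1 sits on C1 on the left and on O9 on the right, so H1-C1 breaks and H1-O9 forms. In the drawing C1-C4 rises to a double bond and C4-C5 drops to a single bond, while C5-C2 rises to a double bond and C2-O9 drops to a single bond.

The step drawn here, read from left to right, is a [1,5] sigmatropic shift of hydrogen from a methyl group, cis to the carbonyl group, to the oxygen of an enone or enal, giving a dienol.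

The forecaster reasoned that no charges would build up and that no intermediate would be possible, and it concluded that the path would run in a single stage through one transition state. The forecaster reasoned that H1 would have to span a long distance while the pi system reorganized, and it judged that the oxygen would lower the barrier only modestly. The forecaster reasoned that H1-C1 would be strong and would have to stretch considerably before O9 could bind H1, and it concluded that H1-C1 would change ahead of H1-O9. The forecaster reasoned that the hydrogen would sit roughly midway at the saddle point, and it judged the transition state central.

Before we talk of heights, barriers are counted from the minimum at the reactant end of the path; unless something else is named they are given in electronic energy, in the gas phase, at B3LYP-D3(BJ)/def2-SVP. The charges are IAO charges and the bond orders are of Wiberg's kind, in the IAO basis.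

We watch H1 and its two partners, C1 and O9: at 3% of the stretch of the path in which the bonds change the electronic energy at B3LYP-D3(BJ)/def2-SVP in the gas phase is 9.8 kcal/mol above the minimum at the reactant end of the path, with H1-O9 at 1.82 Å (bond order 0.05), H1-C1 at 1.10 Å (0.87).

Where does the transition state lie? The transition state comes at 43% of the stretch of the path in which the bonds change. On the position of the saddle point, the blind forecast that the transition state would be central holds: judged by how far the bond changes have come at the transition state, 54% on average (under 40% early, over 60% late), the transition state is central; the per cent of the stretch says where it lies on the way, which is another measure.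

How many stages does the path have? The blind forecast that the path would run in one stage holds: the path runs in one stage.

How high is the saddle point? The calculation gives a barrier of 29.6 kcal/mol in electronic energy above the minimum at the reactant end of the path at ωB97M-V/def2-TZVP//B3LYP-D3(BJ)/def2-SVP in the gas phase. Beside it stands a barrier of 27.5 kcal/mol in electronic energy above the minimum at the reactant end of the path at B3LYP-D3(BJ)/def2-SVP in the gas phase. The blind forecast of 37.0 kcal/mol for the barrier in electronic energy above the minimum at the reactant end of the path at B3LYP-D3(BJ)/def2-SVP in the gas phase lies 9.5 kcal/mol over the calculated value.

Do H1-C1 and H1-O9 change together or one after the other? H1-C1 reaches half of its change at 40% of the stretch of the path in which the bonds change, and H1-O9 reaches half of its change at 42% of that stretch. At the transition state, H1-C1 and H1-O9 are about equally far along. The blind forecast that H1-C1 would change before H1-O9 along the path stays open: the calculation does not settle it.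

Then we look at H1 again, with O9 and C1 on either side: at 97% of the stretch of the path in which the bonds change the electronic energy at B3LYP-D3(BJ)/def2-SVP in the gas phase is 15.3 kcal/mol above the minimum at the reactant end of the path, with H1-O9 at 0.98 Å (bond order 0.77), H1-C1 at 1.90 Å (0.07).

At 97% of that stretch the path is not yet at its end: the energy there lies 3.3 kcal/mol above the minimum at the product end of the path. For the whole step the calculation finds a 12.0 kcal/mol reaction energy in electronic energy between the minima at the two ends of the path at B3LYP-D3(BJ)/def2-SVP in the gas phase.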